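Start with the drawing and with what sits on the reacting atoms: `COC[N+:5](=[CH2:9])[B-:6](F)(F)[CH2:4]/[CH:7]=[CH:8]/C>>COC[N:5]([CH2:9][C@@H:8](C)[CH:7]=[CH2:4])[B:6](F)F`. As drawn, from left to right, this step is a transfer of the allyl group from boron to the imine carbon within the adduct of an allylborane with an imine, over a ring of six, giving an aminoborane.

The reactant is one molecule with a formal plus charge on N5 and a formal minus charge on B6, and these two atoms are bonded to each other. N5 also carries a methoxymethyl group and is double-bonded to C9, a methylene end. B6 also carries two fluorines and C4, the methylene end of a butenyl chain. In that chain C7 is double-bonded to C8, drawn trans, and C8 bears a methyl group and one hydrogen. The product is neutral, with no formal charge on any atom, and its B6 has three bonds: to N5 and to the two fluorines. Between the two ends of the step, C8-C9 forms and C4-B6 breaks. C7-C4 rises to a double bond, and C4 becomes the methylene end of a vinyl group. C8-C7 drops to a single bond, and N5-C9 drops to a single bond as well. C8 in the product bears four different groups: hydrogen, the methyl group, the vinyl group and C9. It is drawn with one defined configuration. C9 is now a methylene link between C8 and N5.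

Every barrier is taken from the reactant at its lowest located minimum; the level is B3LYP-D3(BJ)/def2-SVP throughout, and the kind of energy is electronic; the structures are the gas-phase ones throughout, and a solvent model is laid on them in single-point calculations. In the gas phase this step's barrier is 3.2 kcal/mol; in a conductor-like polarizable continuum model of acetonitrile it is 4.9 kcal/mol; the shift with the change of medium is +1.7 kcal/mol. Looking at all 81 counted steps of this class, a median shift of +2.1 kcal/mol is found, and a span of +0.9 kcal/mol to +3.2 kcal/mol for eight of ten; this step, itself counted, lies within that span. Where a further step of this class comes in, the barrier in the gas phase plus 2.1 kcal/mol serves as the estimate of the one in the conductor-like model of acetonitrile, the margin being 1.2 kcal/mol, the span's greatest distance from the median; that margin is on the change of medium alone; the margin of this class is larger than half of its median shift (1.2 kcal/mol against 2.1 kcal/mol): in eight of ten counted steps the barrier shifts the same way, by +0.9 kcal/mol at one end and +3.2 kcal/mol at the other. This step's barrier by the rule is 3.2 kcal/mol plus 2.1 kcal/mol, which is 5.3 kcal/mol, while the conductor-like model of acetonitrile gives 4.9 kcal/mol, a distance of 0.4 kcal/mol, inside the margin; had nothing been added, 1.7 kcal/mol would lie between the two.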